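The reacting atoms of `CC(=O)O/[CH:1]=[CH:8]/[CH2:2][CH2:5]/[CH:3]=[CH:6]/C` carry two substituents: an acetoxy group, bonded through its single-bonded oxygen, on C1, and a methyl group on C6. The atoms next to them bear neither: C8 and C3 each hold one hydrogen, and C2 and C5 are methylene carbons. The reaction as drawn is `CC(=O)O/[CH:1]=[CH:8]/[CH2:2][CH2:5]/[CH:3]=[CH:6]/C>>CC(=O)O[C@H:1]([C@@H:6](C)[CH:3]=[CH2:5])[CH:8]=[CH2:2]`. The step drawn here, read from left to right, is a Cope rearrangement.

The reactant is an open chain in which six carbons take part, in the sequence C1, C8, C2, C5, C3, C6. C1 and C8 are joined by a double bond, and so are C3 and C6. The methylene pair C2 and C5 separates these two double bonds, and each of them is drawn with E geometry. C1 is a vinylic carbon that holds the acetoxy oxygen, and the reactant is an enol ester. C6 is a vinylic carbon that holds the methyl group.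

In the step, C6-C1 forms and joins the two ends of the six-carbon chain, while C5-C2 breaks and cuts that chain at its centre. C8-C1 drops to a single bond, and C6-C3 drops to a single bond. C2-C8 rises to a double bond, and C3-C5 rises to a double bond. Each side of the reaction has two carbon-carbon double bonds. The bonds within the acetoxy group are the same on both sides.

The product, `[CH2:2]=[CH:8][C@H:1](OC(C)=O)[C@@H:6](C)[CH:3]=[CH2:5]`, is again a chain of six carbons, now in the sequence C2, C8, C1, C6, C3, C5, with the methylene carbons C2 and C5 at its ends. C1 is now saturated: it holds the acetoxy oxygen, one hydrogen, C6 and the vinyl group made of C8 and C2. C6 is saturated as well: it holds the methyl group, one hydrogen, C1 and the vinyl group made of C3 and C5. The two substituents, which stood at the ends of the reacting chain, now sit on neighbouring carbons. C1 and C6 are stereocentres in the product, each drawn with a defined configuration. At the saddle point the reacting atoms form a ring of six atoms, a chair.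

At B3LYP-D3(BJ)/def2-SVP in the gas phase: electronic energies, counted from the minimum at the reactant end of the path; a bond's progress is the share made of its change in Wiberg bond order between the path's two ends. 34.4 kcal/mol up to the saddle point, +3.2 kcal/mol from end to end of the path. The saddle point in numbers: C6-C1 2.11 Å (bond order 0.45) and C5-C2 2.16 Å (bond order 0.40). The 509 steps of its class, computed alike, have a median of 49% for how far the two forming and breaking bonds have come at the saddle point, and eight of ten lie between 47% and 53%; here it is 52% on the mean: this step lies at the upper edge of that span, within a point of its end. Halved at the median of their reaction energies, -2.0 kcal/mol, these steps show a median of 48% at the saddle points of the half with the lower reaction energies and of 50% in the other half: in this class the bonds have come less far at the saddle points of the steps with the lower reaction energies; this step is of the half with the higher reaction energies. Its class beside two others computed alike, in the order of their median reaction energies; each gives that median and the median of how far the bonds have come at the saddle points: a 1,3-dipolar cycloaddition of a nitrile sulfide to an alkyne, 205 steps: -75.4 kcal/mol, 18%; a loss of carbon dioxide from a beta-lactone ([2+2] cycloreversion to an alkene), 142 steps: -14.7 kcal/mol, 59%; this step's class, 509 steps: -2.0 kcal/mol, 49%. On a next step of this step's class allow for 4 points to either side of the class's median: eight of ten or more of its steps lie within that; less far the lower that next step's reaction energy.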